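`Cc1cccc(c1-n1c([n:6][c:7]2[n:9]([c:2](sc2c1=O)=[S:1])-[c:8]1[c:10](ccc[cH:4]1)[O:5]C)Nc1c(C)cccc1C)C`
`[c:15]1([NH2:17])n(n[c:12]([c:18]1-[c:19]1[c:11](ccc[cH:13]1)[O:16]C)SC)-c1c(Cl)cc(C(F)(F)F)cc1Cl`

I start with the rings. A pyrimidinone ring is fused to a thiazole ring, and the thiazole nitrogen N9 carries a methoxyphenyl ring through a single bond. Two dimethylphenyl rings hang on the pyrimidinone, one on its ring nitrogen and one through an amino nitrogen. I draw it: `Cc1cccc(c1-n1c([n:6][c:7]2[n:9]([c:2](sc2c1=O)=[S:1])-[c:8]1[c:10](ccc[cH:4]1)[O:5]C)Nc1c(C)cccc1C)C`, compound P. Next comes a pyrazole ring. Its carbon C18 carries a methoxyphenyl ring through a single bond, and its ring nitrogen carries a phenyl ring with two chlorines and a trifluoromethyl group. I draw that too: `[c:15]1([NH2:17])n(n[c:12]([c:18]1-[c:19]1[c:11](ccc[cH:13]1)[O:16]C)SC)-c1c(Cl)cc(C(F)(F)F)cc1Cl`, compound Q.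

The structures and energies were taken from OrbMol v2, which is a neural network potential. I compare the moving parts. Both tie a benzene ring to an azole ring. The difference sits at the azole end: N9-C8 leaves from a ring nitrogen, and C19-C18 leaves from a ring carbon. The step, each time, is a biaryl-type turn through the plane. I look further out. Compound P has a fused pyrimidinone and compound Q has an unfused pyrazole. These molecules differ in more than the groups beside the axis.

I take compound P first. I list the neighbours. Next to the axis of compound P, C7 belongs to a fused ring, C2 bears a sulfur substituent, C10 bears a methoxy group and C4 bears a hydrogen. Then I swing the benzene ring through. At the top of the barrier C7 of compound P faces C4 and C2 faces C10. The angle between the two ring planes of compound P moves from about 80° through 11° at the top of the barrier to about 80°. The torsion C7-N9-C8-C10 of compound P measures 175° at the top of the barrier. I check each side of the passage. Where C7 of compound P passes C4, the nearest approach is N6···H4 at 2.06 Å. At the top of the barrier, where C2 of compound P meets C10, S1···O5 is down to 2.74 Å. I turn to the bond itself and to the ring nitrogen. In the starting form N9-C8 of compound P is 1.43 Å, at the top of the barrier 1.46 Å, in the final form 1.43 Å. The angle C2-N9-C8 of compound P goes from 123° in the starting form to 130° at the top of the barrier and to 124° in the final form. The potential imitates ωB97M-V/def2-TZVPD. Now I want the energies. Barriers start from the first minimum, as gas-phase electronic energy. I get a 34.1 kcal/mol barrier for compound P. A single starting conformer stands behind each barrier. End minus start of compound P comes to 0.0 kcal/mol, and the two count as level.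

Now I go to compound Q. I list its neighbours the same way. Of the four atoms beside the axis of compound Q, C12 bears a sulfur substituent, C15 bears an amino group, C11 bears a methoxy group and C13 bears a hydrogen. I swing the methoxyphenyl ring past the pyrazole ring. In the flat form of compound Q C11 lines up with C15, and C13 with C12. The twist about C19-C18 of compound Q is about 45° in the starting form, 0° at the top of the barrier and about 45° in the final form. Where C11 of compound Q passes C15, O16···H17 closes to 1.78 Å at the top of the barrier. I also follow the amino group. C15-N17 of compound Q turns as well on the way. For the energy I get a climb of 9.0 kcal/mol to the saddle point for compound Q. A single transition state was found in each molecule, and more may exist. End minus start of compound Q is 0.1 kcal/mol, too little to call one the lower. I set the two barriers side by side. The barrier of compound P is 25.1 kcal/mol higher than that of compound Q.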